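Question: what does the step `CCOC(=O)[C@H]1[C@H](C)[C@:2]2(C)[N:3]=[N:4][C@H:8]1[N:9]=[N:1]2>>CCOC(=O)[C@H]1[C@H](C)[C:2](C)=[N:3][N:4]=[CH:8]1.[N:9]#[N:1]` do to the bonds of this bridged ring system, how high is its barrier, and where does its transition state lie?

C2 carries a methyl group, and its carbon neighbour in the ring carries a second methyl group. C8 carries a hydrogen, and its carbon neighbour in the ring carries the ethyl ester group. C2 is bonded to N1 and N3, while C8 is bonded to N9 and N4, so two nitrogen bridges join these carbons. The bonds that break are C2-N1 and N9-C8. C2-N3 and C8-N4 rise to double bonds, N1-N9 rises to a triple bond, and N4-N3 drops to a single bond. N1 and N9 leave as dinitrogen.

As drawn, from left to right, this step is a retro-Diels-Alder loss of dinitrogen from the bridged adduct of an azine and an alkene or allene.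

The forecaster reasoned that the electrons would shift around a closed cycle; it expected one stage with one transition state. The forecaster reasoned that free dinitrogen and a conjugated ring would give a very large driving force. It expected an early transition state from this. The forecaster reasoned that the methyl group on C2 would stabilise developing positive or radical character better than the hydrogen on C8. It expected C2-N1 to stretch earlier than N9-C8. The forecaster argued that the second nitrogen bridge and the conjugated ring would keep the barrier below that of an all-carbon analogue.

Unless something else is named, barriers are counted from the minimum at the reactant end of the path and given in electronic energy, in the gas phase, at B3LYP-D3(BJ)/def2-SVP. By bond order is meant the Wiberg bond order in the IAO basis. On the shape of the path, the blind forecast that the path would run in one stage holds: the path runs in one stage.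

The bonds to watch on the climb are C2-N1 and N9-C8. In the calculation, 25% into the stretch of the path in which the bonds change, the electronic energy at B3LYP-D3(BJ)/def2-SVP in the gas phase stands at 9.1 kcal/mol above the minimum at the reactant end of the path; C2-N1 is 1.78 Å long (bond order 0.61), N9-C8 is 1.76 Å long (0.63).

Where does the transition state lie? The transition state lies at 29% of the stretch of the path in which the bonds change. The blind forecast that the transition state would be early does not hold: judged by how far the bond changes have come at the transition state, 42% on average (under 40% early, over 60% late), the transition state is central; the per cent of the stretch says where it lies on the way, which is another measure.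

The ascent to the transition state comes out as a barrier of 12.3 kcal/mol in electronic energy above the minimum at the reactant end of the path at ωB97M-V/def2-TZVP//B3LYP-D3(BJ)/def2-SVP in the gas phase. The path's own profile has a barrier of 9.4 kcal/mol in electronic energy above the minimum at the reactant end of the path at B3LYP-D3(BJ)/def2-SVP in the gas phase. The blind forecast of 28.0 kcal/mol for the barrier in electronic energy above the minimum at the reactant end of the path at B3LYP-D3(BJ)/def2-SVP in the gas phase lies 18.6 kcal/mol over the calculated value.

Do C2-N1 and N9-C8 change one after the other? The blind forecast that C2-N1 would change before N9-C8 along the path does not hold: along the path C2-N1 and N9-C8 change together.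

Beyond the transition state, the bonds to read are again C2-N1 and N9-C8. The computed path gives this: 98% into the stretch of the path in which the bonds change, the electronic energy at B3LYP-D3(BJ)/def2-SVP in the gas phase stands at 20.0 kcal/mol below the minimum at the reactant end of the path; C2-N1 is 2.43 Å long (bond order 0.05), N9-C8 is 2.50 Å long (0.05).

The path goes on beyond the point at 98% of that stretch: the energy there is still 16.4 kcal/mol above the minimum at the product end of the path. The calculation places the step at a -36.4 kcal/mol reaction energy in electronic energy between the minima at the two ends of the path at B3LYP-D3(BJ)/def2-SVP in the gas phase.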